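`COC(=O)[CH2:4][C@@:3]1([NH:9]C(=O)/C=C/C2=C(Cl)c3ccccc3CC2)[CH2:6][CH2:8][C@H:1]([C:5](C)(C)C)[CH2:2][CH2:7]1`

Same on both sides of this step: every bond, the configuration at C3 and C1, the amide on N9, the ester arm through C4, the tert-butyl group through C5, and the chlorinated dihydronaphthalene unit at the far end of the amide's alkene.

`COC(=O)[CH2:4][C@@:3]1([NH:9]C(=O)/C=C/C2=C(Cl)c3ccccc3CC2)[CH2:6][CH2:8][C@H:1]([C:5](C)(C)C)[CH2:2][CH2:7]1`

The moving part is the carbocycle C3-C6-C8-C1-C2-C7. Reading round it, C3 and C1 sit at opposite corners, C6 and C7 flank C3, and C8 and C2 flank C1. C3 is quaternary and carries N9 and C4, while C1 carries C5 and a hydrogen. The step is a cyclohexane ring passing out of its chair. The chair is the one in which C4 on C3 is equatorial, N9 on C3 is axial and C5 on C1 is equatorial. The source of both geometries and energies is the neural network potential OrbMol v2. A chair with an axial group need not be the lower of the ring's two chairs.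

The forecaster began from bare cyclohexane and then adjusted for the substituents. The tert-butyl group on C1 looked like a light burden, as the twist-boat offered it a roomy site, though the forecaster thought it stiffened the C1 end and forced the puckering change to happen around it. At C3, the forecaster weighed the partial relief of contacts between N9 and the hydrogens on C8 and C2 against new eclipsing contacts with C6 and C7 and the swing of the C4 arm. These effects seemed roughly to cancel, leaving the twist-boat a touch better off than in the parent ring. The hydrogen bond from N9 to the ester carbonyl on the C4 arm seemed likely to survive, as N9 and C4 stayed on the same carbon, and the chlorinated ring system was set aside as a spectator. The forecaster therefore settled on a barrier near the parent's value and a twist-boat sitting a little under the parent's gap.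

Now for the calculation, taking the barrier first and the end point after it.

The scale is gas-phase electronic energy, from the first minimum. The ring makes a climb of 9.7 kcal/mol to the saddle point. One starting conformer stands behind the barrier. On the barrier the forecaster gave 10.5 kcal/mol, which is 0.8 kcal/mol too high.

On to the end point. A chair lies at the start and a twist-boat at the end. The end lies 6.1 kcal/mol above the start. The forecast of 5.0 kcal/mol for end minus start ended up 1.1 kcal/mol too low. From the end point, the ring faces 3.6 kcal/mol for the reverse step. The potential imitates ωB97M-V with def2-TZVPD. The ring's puckering amplitude goes from 0.58 Å in the chair to 0.59 Å at the saddle point and to 0.79 Å in the twist-boat. The step stops short of the opposite chair, which was left out.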